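Notes to self on the methylcyclopropene plus butadiene step. The forecaster could see the two drawn molecules, the product, the list of bonds that change, and the method and medium to be used. It could see no energy, no geometry and no bond order. The whole reaction as drawn is `C=C[CH:6]=[CH2:9].C1[CH:1]=[C:8]1[CH3:7]>>C=C[CH2:6][CH2:9][CH:1]1C[C:8]1=[CH2:7]`.

Naming comes next: partner A is `[CH3:7][C:8]1=[CH:1]C1`, which bears C1, H7, C7 and C8, and partner B is `C=C[CH:6]=[CH2:9]`, which bears C6 and C9. Reading the drawing, partner A is a ring of three carbons with a double bond inside it and a methyl group on one of the alkene carbons. C7 is that methyl carbon and H7 is one of its hydrogens. Partner B is an open chain of four carbons with two double bonds, and C9 is one of its chain ends. Two bonds form, C1-C9 and H7-C6. One bond breaks, C7-H7. In the product the ring carbon C8 carries an exocyclic methylene group, the ring itself has only single bonds, and C6-C9 has gone from a double to a single bond. The reacting atoms C1, C8, C7, H7, C6 and C9 can be joined into a loop of six.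

Now the forecast, kept brief. The forecaster reasoned that moving the double bond out of the small ring would release energy, so that the step should be clearly downhill. It reasoned that partner A should therefore be an unusually reactive source of the hydrogen. The forecaster judged partner B to be only a middling receiver, but it thought that the allylic fragment left at C6 would help the hydrogen across. From these points the forecaster expected a barrier below that of the same kind of reaction between plain alkenes. Because it thought the step downhill, the forecaster expected the transition state to come early. For the hydrogen it pictured an uneven transfer, and it expected C7-H7 to be moderately stretched while H7-C6 would still be long.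

On to the geometry of the optimised saddle point, hydrogen end to begin with. For the breaking bond I note a C7-H7 distance of 1.10 Å at the reactant end of the path, and then a C7-H7 distance of 1.17 Å at the transition state. The forecast of 1.32 Å for C7-H7 was 0.15 Å too long, which counts as a hit. The receiving side shows an H7-C6 distance of 1.85 Å, against an H7-C6 distance of 1.11 Å at the product end of the path. About that contact: the blind forecast of 1.48 Å for H7-C6 at the transition state was 0.37 Å too short. The carbon-carbon contact has a C1-C9 distance of 1.90 Å and a C1-C9 distance of 1.52 Å at the product end of the path.

How far has each bond come? A definition is needed here: by bond order is meant the Wiberg bond order in the IAO basis, by charge the IAO charge, at B3LYP-D3(BJ)/def2-SVP. In those terms, C1-C9 has made 56% of its change in bond order at the transition state. For the hydrogen's old bond, C7-H7 has made 19% of its change in bond order, and for its new one, H7-C6 has made 17% of its change in bond order. Averaged, the three forming and breaking bonds have made 31% of their change in bond order on average. Where the saddle point sits on the path: the blind forecast that the transition state would be early holds: the transition state is early.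

Then the energies, with the convention stated once: unless something else is named, an energy here is an electronic energy at ωB97M-V/def2-TZVP on geometries from B3LYP-D3(BJ)/def2-SVP in the gas phase, and a barrier is counted from the separated molecules. The split into parts is available at the geometry method, where the 27.2 kcal/mol of electronic energy to distort partner A, the 13.0 kcal/mol of electronic energy to distort partner B and the electronic interaction energy of -15.6 kcal/mol between them add up to the barrier of 24.6 kcal/mol in electronic energy above the separated molecules at B3LYP-D3(BJ)/def2-SVP in the gas phase. Between the two molecules, the electronic distortion energy of partner B at B3LYP-D3(BJ)/def2-SVP in the gas phase, 13.0 kcal/mol, is smaller than that of partner A, 27.2 kcal/mol. The single-point check with another functional yields a barrier in electronic energy above the separated molecules at M06-2X/def2-TZVP//B3LYP-D3(BJ)/def2-SVP in the gas phase that comes to 32.3 kcal/mol. The reference number to remember for this step is a barrier in electronic energy above the separated molecules at ωB97M-V/def2-TZVP//B3LYP-D3(BJ)/def2-SVP in the gas phase that comes to 33.8 kcal/mol. The blind forecast of 20.0 kcal/mol for the barrier in electronic energy above the separated molecules at ωB97M-V/def2-TZVP//B3LYP-D3(BJ)/def2-SVP in the gas phase was 13.8 kcal/mol too low.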